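The question is which bonds change at which atoms in `FC(F)(F)O[CH2:6][C:3]([CH:1]=[N+:8]=[N-:2])=[O:9]>>[N:2]#[N:8].FC(F)(F)O[CH2:6][CH:1]=[C:3]=[O:9]`, and how high the barrier of this step is.

C6-C1 forms, C6-C3 breaks and C1-N8 breaks: one new bond, two broken. In the same step, C3-C1 rises to a double bond and N8-N2 rises to a triple bond.

The reactant `[N-:2]=[N+:8]=[CH:1][C:3](=[O:9])[CH2:6]OC(F)(F)F` is a diazoketone. C1 carries one hydrogen and the diazo unit, in which N8 is bonded to C1 and N2 stands at the end of the chain. C3 is the carbonyl carbon: it is double-bonded to O9 and links C1 to C6. C6 is a methylene carbon that bears the trifluoromethoxy group through its oxygen.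

The products are dinitrogen `N#N` and the ketene `[O:9]=[C:3]=[CH:1][CH2:6]OC(F)(F)F`. Follow the three carbons of the chain. In the reactant C3 stands between C1 and C6; in the ketene C1 stands there, and C3 is the end of the chain, with O9 still attached.

Now count the bonds at each atom. At C1 the drawn double link C1-N8 is lost, and C6-C1 and the second bond of C3-C1 take its place: C1 keeps four bonds, its hydrogen among them. At C3, C6-C3 breaks, and the second bond of C3-C1 makes up the count; C3-O9 is drawn double on both sides. N8 and N2 leave as dinitrogen. The formal plus on N8 and the formal minus on N2 belong to the reactant alone: both products are drawn without formal charges. The trifluoromethoxy group stays on C6 from start to finish, and none of its own bonds changes.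

One saddle point joins the two ends of this path.

Each number in a solvent rests on single points at the gas-phase geometries, in electronic energy at B3LYP-D3(BJ)/def2-SVP, and is set against the gas phase; the barrier is counted from the minimum at the reactant end of the path; up to 0.5 kcal/mol counts as about the same. The calculation finds a barrier of 49.0 kcal/mol in the gas phase for this step. In the conductor-like model acetonitrile lowers the barrier by 0.9 kcal/mol and toluene lowers it by 0.5 kcal/mol: the second counts as about the same as in the gas phase. In SMD acetonitrile lowers the barrier by 0.3 kcal/mol and toluene raises it by 0.7 kcal/mol: the first counts as about the same as in the gas phase. For toluene SMD leaves the barrier 1.2 kcal/mol above the conductor-like model's, the larger of the two gaps between the models. The charges are IAO charges.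

The labelled atoms are C1, the diazo carbon; N8 and N2, the diazo nitrogens; C3 and O9, the carbonyl carbon and its oxygen; and C6, the methylene carbon: at them C6-C1 forms, C6-C3 and C1-N8 break, C3-C1 rises to a double bond and N8-N2 rises to a triple bond.

Signs aside, the labelled atoms bear 0.37 e less charge at the transition state than at the reactant end of the path. Of every 100 steps computed alike whose labelled atoms bear over 0.10 e less charge, signs aside, at the transition state, acetonitrile in the conductor-like model lowers the barrier in 31, leaves it about the same in 37 and raises it in 32: this step is one of the 31 with the lower barrier; in SMD acetonitrile leaves this step's barrier about the same. With the geometries unchanged, a better level, ωB97M-V/def2-TZVP, gives this step a gas-phase barrier of 40.5 kcal/mol.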